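`[H]/N=[C:8](\[N:1]=[C:3](\C)CC)[O:9]C`

The ring of atoms in which the bonds change holds four members at the saddle point, C3, N1, C8 and O9, and the step is drawn as `[H]/N=[C:8](\[N:1]=[C:3](\C)CC)[O:9]C>>CC[C:3](C)([N:1]=[C:8]=N)[O:9]C`. A class here gathers steps in which the same bonds change; in this step a carbon-oxygen bond forms, a carbon-oxygen bond breaks, a carbon-nitrogen single bond becomes a double bond and a carbon-nitrogen double bond becomes a single bond; its fellow members are steps that start from one molecule, from a public data set, recomputed here. For the class it counts which bonds change and which of them share an atom, nothing else in the molecule; no member has more than 9 non-hydrogen atoms. The reactant is acyclic as drawn, and N1 links its two central carbons. C8 carries three groups: N1 through a single bond, O9 through a single bond, and an unlabelled nitrogen through a double bond, with one hydrogen on that nitrogen. O9 bears a methyl group, so a methoxy group stands on C8. C3 is joined to N1 by a double bond and carries a methyl group and an ethyl group. Neither C3 nor N1 bears a hydrogen. In the step, C3-O9 forms between the methoxy oxygen and the carbon of the imine unit, and C8-O9 breaks. C3-N1 drops to a single bond, and C8-N1 rises to a double bond. In the product, C3 is a saturated carbon with four single bonds, to the methyl group, the ethyl group, O9 and N1, and C8 bears two double bonds, to N1 and to the unlabelled nitrogen. Both barriers count from the minimum at the reactant end of the path, at B3LYP-D3(BJ)/def2-SVP in the gas phase, with geometries and harmonic frequencies of that level; in this class one molecule passes through the saddle point. The energy that vibrations keep at absolute zero, the zero-point energy, differs between starting point and saddle point: that difference is added to the electronic barrier. The electronic barrier of this step, 49.4 kcal/mol, becomes 47.3 kcal/mol with zero-point energy: the correction amounts to -2.1 kcal/mol. -2.2 kcal/mol is the median correction over 66 of the class's steps, and -2.8 kcal/mol to -1.3 kcal/mol holds four in five of them; the step told here lies inside that range. With only the electronic barrier of a further step in hand: take off 2.2 kcal/mol, keep 0.9 kcal/mol as margin; at least four of five counted steps lay inside. Here: 49.4 kcal/mol less 2.2 kcal/mol leaves 47.2 kcal/mol, against 47.3 kcal/mol computed: 0.1 kcal/mol apart, inside the margin.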